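`C[CH:8](C)[S:1][S@:3](c1cccc(C(F)(F)F)c1)=[O:7]`

Start with the groups you can read off the drawing: two methyl groups on C8, and on S3 a benzene ring that carries a trifluoromethyl group meta to the sulfur. The step as drawn is this: `C[CH:8](C)[S:1][S@:3](c1cccc(C(F)(F)F)c1)=[O:7]>>C[C:8](C)=[S:1].FC(F)(F)c1cccc([S:3][OH:7])c1`.

As drawn, from left to right, this step is a syn elimination of a thiosulfinate over five centres, giving a thiocarbonyl compound and a sulfenic acid.

What stands on the left? One molecule, `C[CH:8](C)[S:1][S@@:3](=[O:7])c1cccc(C(F)(F)F)c1`. C8 bears H8, the one hydrogen on that carbon, and is bound to S1. S1 is bound to S3, and S3 bears O7 through a drawn double bond. S3 is also a stereocentre in this drawing.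

What stands on the right? Two molecules. The first, `C[C:8](C)=[S:1]`, is the thiocarbonyl compound, and it holds C8 and S1. The second, `[OH:7][S:3]c1cccc(C(F)(F)F)c1`, is the sulfenic acid, and it holds S3, O7 and H8, with O7 between S3 and H8. S3 carries no stereo mark on this side.

Which bond is new? H8-O7 forms, and the hydrogen that stood on carbon on the left stands on oxygen on the right. Which bonds are gone? H8-C8 breaks, and S1-S3 breaks. S1-S3 is the link between the two parts of the reactant, so one molecule gives two. C8-S1 rises to a double bond. The sulfur-oxygen bond at S3 is drawn double on the left and single on the right.

The class is one in which one molecule becomes two; everything here is at B3LYP-D3(BJ)/def2-SVP in the gas phase, the geometries and harmonic frequencies too; each reaction energy is the difference between the separate, relaxed molecules of the two sides: what the product side has, less what the reactant side has; each species counts as an ideal gas at 1 atm, 298.15 K; what is called the entropy term is minus the temperature times the change of entropy: plus where entropy is lost, minus where it is gained.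

This step's reaction energy: 10.8 kcal/mol in electronic energy, -5.4 kcal/mol in free energy; the correction is -16.2 kcal/mol.

By itself the entropy term is -14.1 kcal/mol: each of the two products has translation and rotation of its own, where the one reactant had a single share; the rest of the correction, -2.1 kcal/mol, is zero-point energy and thermal enthalpy.

For the 8,900 computed steps of whatever class in which one molecule becomes two, the largest with 27 non-hydrogen atoms, the correction has a median of -15.2 kcal/mol, and four in five lie between -17.1 kcal/mol and -13.4 kcal/mol; without a class to go by, the rule by the count of molecules gives the estimate: the electronic reaction energy less 15.2 kcal/mol, with a margin of 1.9 kcal/mol. The margin is too narrow for some kinds of splitting, though, which take off about 18 kcal/mol.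

Taken by itself, this class has 96 counted steps with a median correction of -14.2 kcal/mol, and -15.5 kcal/mol to -13.5 kcal/mol holds four in five; the step told here stands under that range.

The reaction energy in free energy of a further step of this class is estimated as its electronic reaction energy less 14.2 kcal/mol, the margin being 1.3 kcal/mol (how far that range reaches from its median: at least four in five of the counted steps stay within that margin); the margins told here describe the correction's spread, not the reaction energy's accuracy.

On this step, by the count of molecules alone, 10.8 kcal/mol less 15.2 kcal/mol gives -4.4 kcal/mol, which lies 1.0 kcal/mol from the computed -5.4 kcal/mol: inside the count's margin of 1.9 kcal/mol.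

By the class's rule the estimate is 10.8 kcal/mol less 14.2 kcal/mol, or -3.4 kcal/mol: a gap of 2.0 kcal/mol to the computed -5.4 kcal/mol, outside that rule's margin of 1.3 kcal/mol; the nearer estimate is the one by the count of molecules.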